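The forecaster could see the structures and the two bonds that change, and it could see no number from the calculation. Let us put those structures on the board, as our colleague had them: `Cc1ccc([C@H](C)[N:1](CCC[CH2:3][Br:9])CC[C@@H](c2ccc(F)cc2)c2ccco2)cc1>>Cc1ccc([C@H](C)[N+:1]2(CC[C@@H](c3ccc(F)cc3)c3ccco3)CCC[CH2:3]2)cc1.[Br-:9]`. The reaction is a ring closure in which an amine displaces bromide from its own chain. N1 carries three carbon groups, and one of them is a four-carbon chain with C3 as its terminal carbon and Br9 on C3. N1-C3 forms and C3-Br9 breaks. The product as drawn holds a five-membered ring, and bromide stands apart as an anion.

Let us follow the reasoning from there. The forecaster reasoned that a neutral molecule creates charge in this step, with only a mutual attraction to hold the two ions. It thought that this should push the barrier up. It expected a good leaving group and a primary carbon to pull the barrier down. The forecaster expected the branched benzylic group on the nitrogen and a bent approach to work against that. The forecaster concluded that these two would offset the intramolecular advantage, and it guessed one figure for the barrier. The forecaster pictured a late transition state, with the carbon-bromine bond well stretched and the forming bond only moderately longer than in the product. It guessed one length for each of the two bonds on that picture.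

Now we turn to the calculation and write its numbers beside all this. Geometries and energies were computed with OrbMol v2, a neural network potential. For everything that comes now, the zero is the minimum at the reactant end of the path, the scale gas-phase electronic energy, unless said otherwise.

How high is the saddle point? The calculation gives a barrier of 24.2 kcal/mol. The blind forecast of 22.0 kcal/mol for the barrier turned out 2.2 kcal/mol too low. For the balance of the whole step we write down a reaction energy of -2.2 kcal/mol between the minima at the two ends of the path, where the products lie together as an ion pair. Only one starting conformer was followed.

Next we ask how far the two bonds have changed. The Wiberg bond orders come from GFN2-xTB. With that in hand we can put up N1-C3 with a bond order of 0.33 at the transition state, beside C3-Br9 with a bond order of 0.55.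

Now the lengths. On the bromine side we have C3-Br9 measuring 1.95 Å at the reactant end of the path, and the optimised structure has C3-Br9 measuring 2.51 Å at the transition state. The forecast of 2.55 Å for C3-Br9 turned out 0.04 Å too long. On the nitrogen side we write down N1-C3 measuring 1.54 Å at the product end of the path, beside N1-C3 measuring 2.05 Å at the transition state. The forecast of 2.05 Å for N1-C3 turned out right to the printed digit. The potential learned to reproduce ωB97M-V/def2-TZVPD energies and forces.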